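Let us draw the starting structure on the board: `C[C@@H:7]1[CH:5]=[C:9](C=O)[O:3]1`. That is a four-membered ring with one oxygen in it. Going round, we meet O3, C7, C5 and C9 and come back to O3. A methyl group stands on C7, a formyl group stands on C9, and C5 and C9 share the ring's double bond.

Two paths lead away from this ring, and on the board they start from the same atoms and the same connections. One we write as `C[C@@H:7]1[CH:5]=[C:9](C=O)[O:3]1>>C/[CH:7]=[CH:5]/[C:9](C=O)=[O:3]`, and we call it the E-alkene path. The other we write as `C[C@H:7]1[CH:5]=[C:9](C=O)[O:3]1>>C/[CH:7]=[CH:5]\[C:9](C=O)=[O:3]`, and we call it the Z-alkene path. The two starting rings are drawn as mirror images, but either enantiomer can take either path.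

Let us read the two drawings bond by bond. O3-C7 breaks on both paths. C9-C5 drops to a single bond, O3-C9 rises to a double bond, and C5-C7 rises to a double bond. The ring is gone, and an open chain stands in its place, with the new carbonyl group next to the formyl group. The bond changes are alike on the two paths. What differs is the arrangement about the new C5-C7 double bond: the E-alkene on one side, the Z-alkene on the other.

The drawings alone leave us with questions. How long is O3-C7 at each transition state? Where along its path does each transition state stand? Do the charges on O3 and C7 differ between the two? And how high is each barrier?

Before we look at the saddle points, a word on our terms: the bond orders are of Wiberg's kind, in the IAO basis and the charges are IAO charges, at B3LYP-D3(BJ)/def2-SVP. We begin with what the two paths share. The transition state is central in both paths. Turning to the two atoms of the breaking bond, the two paths are about the same in the charge on O3 and the charge on C7, all at the transition state.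

Now the breaking bond itself. The optimised structure on one side has O3-C7 at 1.98 Å at the E-alkene transition state, and the optimised structure on the other has O3-C7 at 2.06 Å at the Z-alkene transition state. Those are the two geometries we carry forward.

We are ready for the heights. Unless something else is named, an energy here is an electronic energy at ωB97M-V/def2-TZVP on geometries from B3LYP-D3(BJ)/def2-SVP in the gas phase, and a barrier is counted from the reactant at its lowest located minimum. Setting the two paths side by side, from the Z-alkene path to the E-alkene path the barrier in electronic energy above the reactant at its lowest located minimum at ωB97M-V/def2-TZVP//B3LYP-D3(BJ)/def2-SVP in the gas phase goes down by 5.8 kcal/mol, from 31.5 kcal/mol to 25.7 kcal/mol. The E-alkene path is favoured over the Z-alkene path, of the paths computed.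

Next we turn to the products: the reaction energy in electronic energy between the separate, relaxed molecules of the two sides at ωB97M-V/def2-TZVP//B3LYP-D3(BJ)/def2-SVP in the gas phase on the Z-alkene path, -21.7 kcal/mol, is higher than that on the E-alkene path, -23.7 kcal/mol. One more look at the barriers: the barrier in electronic energy above the reactant at its lowest located minimum at B3LYP-D3(BJ)/def2-SVP in the gas phase on the E-alkene path, 23.3 kcal/mol, is lower than that on the Z-alkene path, 28.8 kcal/mol.

Does the barrier go along with the O3-C7 distance at the transition state?

In this pair the lower barrier in electronic energy above the reactant at its lowest located minimum at ωB97M-V/def2-TZVP//B3LYP-D3(BJ)/def2-SVP in the gas phase goes with the shorter O3-C7 distance at the transition state.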